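Let us start with what the forecaster could see: the structures, the bonds that change, the level and the medium. What it could not see was any number from the calculation: no energy, no length, no bond order. So we put the step on the board as it had it: `CN(C)c1ccc([C@H:5]([CH:4]=[CH2:7])[O:8][C:3]#[N:9])cc1>>CN(C)c1ccc(/[CH:5]=[CH:4]\[CH2:7][N:9]=[C:3]=[O:8])cc1`.

As drawn, from left to right, this step is a [3,3]-sigmatropic rearrangement of an allylic cyanate or thiocyanate to an isocyanate or isothiocyanate.

Let us read the drawing. C5 carries the para-dimethylaminophenyl ring, the vinyl group made of C4 and C7, and the oxygen O8 of the cyanate. On the right, O8-C5 breaks and N9-C7 forms. C4-C7 drops to a single bond, C5-C4 rises to a double bond, N9-C3 drops from a triple to a double bond, and C3-O8 rises to a double bond. Now we follow the forecaster through this picture.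

The forecaster reasoned that the para-dimethylaminophenyl group would act as a strong donor on the carbon that loses oxygen. It reasoned that positive charge should build at C5 during the stretching of the carbon-oxygen bond. The forecaster argued that the departing oxygen would belong to a unit able to accept negative charge. It pictured a loose, ion-pair-like ring, with the carbon-oxygen bond far along in breaking and the new nitrogen-carbon bond still long. The same donor effect should bring the barrier well below that of a plain allyl cyanate. The forecaster thought a strongly downhill reaction would by itself favour an earlier transition state. It reasoned that the advanced bond breaking would offset this and land the saddle point roughly midway. The forecaster guessed a barrier height and a length for each of O8-C5 and N9-C7, and it expected a central transition state.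

Now we turn to the calculation. At the transition state the reacting atoms form a ring of six atoms: C5, C4, C7, N9, C3 and O8. The calculation locates this saddle point with a single imaginary frequency of 152i cm-1. Of the stretching of the two forming and breaking bonds in the imaginary mode, O8-C5 makes up 57%.

We start from the breaking bond, which has O8-C5 at 1.50 Å at the reactant end of the path. The optimised structure has O8-C5 at 2.07 Å at the transition state. The forecast of 2.25 Å for O8-C5 is 0.18 Å longer than the calculated value.

Now the new bond. Its final value is N9-C7 at 1.44 Å at the product end of the path, and the optimised structure has N9-C7 at 2.76 Å at the transition state. The forecast of 2.35 Å for N9-C7 is 0.41 Å shorter than the calculated value.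

Next we come to the energy of the step. Unless something else is named, barriers are counted from the minimum at the reactant end of the path and given in electronic energy, in the gas phase, at ωB97M-V/def2-TZVP//B3LYP-D3(BJ)/def2-SVP. For the climb from the cyanate, the calculation gives a 13.8 kcal/mol barrier at ωB97M-V/def2-TZVP//B3LYP-D3(BJ)/def2-SVP in the gas phase, in electronic energy, above the minimum at the reactant end of the path. The blind forecast of 15.0 kcal/mol for the barrier in electronic energy above the minimum at the reactant end of the path at ωB97M-V/def2-TZVP//B3LYP-D3(BJ)/def2-SVP in the gas phase lies 1.2 kcal/mol over the calculated value and counts as a hit. For the step as a whole we write down a reaction energy of -27.5 kcal/mol at ωB97M-V/def2-TZVP//B3LYP-D3(BJ)/def2-SVP in the gas phase, in electronic energy, between the minima at the two ends of the path.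

How far has each bond come at the transition state? By bond order is meant the Wiberg bond order in the IAO basis, by charge the IAO charge, at B3LYP-D3(BJ)/def2-SVP. On the board go O8-C5 with a bond order of 0.31 at the transition state and N9-C7 with a bond order of 0.09. The cyanate unit carries N9-C3 with a bond order of 2.46 and C3-O8 with a bond order of 1.47. The three-carbon unit carries C5-C4 with a bond order of 1.23 and C4-C7 with a bond order of 1.74. O8-C5 has covered 62% of the way to its product bond order. N9-C7 has covered 8% of the way to its product bond order. The two forming and breaking bonds have made 35% of their change in bond order on average. For the pair of bonds the calculation reports a synchronicity of 0.24 at the transition state. At the transition state, N9-C7 is less advanced than O8-C5. The blind forecast that the transition state would be central does not hold: the saddle point is early.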